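`[CH:8]#[N+:3][O-:1].CO[C:9]1=[CH:5]CCC1=O>>CO[C@:9]12C(=O)CC[C@H:5]1[O:1][N:3]=[CH:8]2`

`[CH:8]#[N+:3][O-:1].C[C:9]1=[CH:5]CCC1=O>>C[C@@:9]12C(=O)CC[C@@H:5]1[O:1][N:3]=[CH:8]2`

Read from left to right, both reactions drawn here are of one class: each is a 1,3-dipolar cycloaddition of a nitrile oxide to an alkene.

The methoxy member and the methyl member start from the same small nitrile oxide: C8 carries one hydrogen and is triply bonded to N3, and N3 is bonded to O1, with a formal plus charge on N3 and a formal minus charge on O1. Both partners are cyclopentenones: a five-membered carbon ring with a ketone and a ring double bond, C9-C5, in which C9 is attached directly to the ketone carbon and C5 carries one hydrogen. Two new bonds form in each reaction, C8-C9 and O1-C5. No bond comes apart in the drawing. C9-C5 drops to a single bond, and C8-N3 is drawn triple on the left and double on the right. The one change between the two reactions is the group on C9: the methoxy member has a methoxy group there, attached through its oxygen, and the methyl member has a methyl group. That group sits right on an atom that gains a bond. Each product is a bicycle: the cyclopentanone ring shares C9-C5 with a new five-membered ring of O1, N3, C8, C9 and C5, with N3 and C8 doubly bonded.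

Either member's barrier starts from the separated molecules; no structure is optimised anew for either level: the geometries are those of B3LYP-D3(BJ)/def2-SVP; which barrier is the lower is said only for gaps over 1.0 kcal/mol; electronic energy and the gas phase hold for every barrier here.

At B3LYP-D3(BJ)/def2-SVP the barrier is 13.0 kcal/mol for the methoxy member and 10.6 kcal/mol for the methyl member, a gap of 2.4 kcal/mol with the methyl member as the lower.

At ωB97M-V/def2-TZVP, the methoxy member has a barrier of 18.4 kcal/mol and the methyl member one of 14.7 kcal/mol, a gap of 3.7 kcal/mol with the methyl member as the lower.

The methoxy member's barrier moves by +5.4 kcal/mol from B3LYP-D3(BJ)/def2-SVP to ωB97M-V/def2-TZVP, the methyl member's by +4.1 kcal/mol; with its sign, as the methyl member's barrier less the methoxy member's, the gap reads -2.4 kcal/mol and then -3.7 kcal/mol: a move of 1.3 kcal/mol.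

Over 781 counted pairs, made of 884 reactions of this class, 4.8 kcal/mol is the median size of a barrier's move and 0.3 kcal/mol that of a gap's; eight of ten gaps move by 0.6 kcal/mol or less; counted over the 445 pairs whose gap is called at B3LYP-D3(BJ)/def2-SVP: the same order at ωB97M-V/def2-TZVP in 409, the other order in none, too close to call in 36; this pair is among those counted.

Should a further pair of this class come up, take the gap at B3LYP-D3(BJ)/def2-SVP as the estimate of the gap at ωB97M-V/def2-TZVP, usually to within 0.6 kcal/mol; a single barrier is another matter: its median move, 4.8 kcal/mol, is at least twice the gap's, 0.3 kcal/mol; these numbers are on the change of level alone, not on how true either level is.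

This pair's own move of the gap, 1.3 kcal/mol, lies beyond the 0.6 kcal/mol of eight in ten; and the order stands: the lower barrier is the methyl member's at B3LYP-D3(BJ)/def2-SVP and at ωB97M-V/def2-TZVP.

How often such an estimate holds was counted on some computed cases of the class; for further cases it may hold less often.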